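`CO[B:8](OC)[CH2:1][C:9](C1OCCO1)=[O:6]`

Two methoxy groups sit on boron B8, and its third group is the methylene carbon C1. C1 stands next to the carbonyl carbon C9, which bears the oxygen O6. The other group on C9 is a dioxolane ring, attached through the ring carbon that lies between the two ring oxygens. That ring is five-membered, with two oxygens and three carbons. The step as drawn is `CO[B:8](OC)[CH2:1][C:9](C1OCCO1)=[O:6]>>CO[B:8](OC)[O:6][C:9](C1OCCO1)=[CH2:1]`. As drawn, from left to right, this step is a 1,3-shift of boron from carbon to oxygen in an alpha-boryl ketone.

What links boron to oxygen in the reactant? The chain B8-C1-C9-O6 does: B8 and O6 stand at its two ends, with no bond between them. O6 has C9 as its sole neighbour, joined by a double bond, and C1 carries two hydrogens alongside B8 and C9. C9 carries no hydrogen. No atom in the reactant bears a formal charge.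

Which bonds change? B8-O6 forms, and B8-C1 breaks: one bond to boron is new and one is lost. C1-C9 rises to a double bond, and C9-O6 drops to a single bond. No hydrogen changes place, and the bonds of the dioxolane ring and of the two methoxy groups stay as drawn.

What is new in the product, `[CH2:1]=[C:9]([O:6][B:8](OC)OC)C1OCCO1`? Boron now bears three oxygens and no carbon. C1 is now a methylene end on C9. C9 also bears the dioxolane ring and O6, which links it to boron.

Both barriers are electronic energies in the gas phase, counted from the reactant at its lowest located minimum, on geometries from B3LYP-D3(BJ)/def2-SVP. At B3LYP/def2-SVP this step's barrier is 31.5 kcal/mol, at B3LYP-D3(BJ)/def2-SVP 33.9 kcal/mol: a move by +2.4 kcal/mol. The 59 steps of its class computed alike show +0.9 kcal/mol in the median for that change, eight of ten between 0.0 kcal/mol and +1.6 kcal/mol: this step lies over the upper end of that span. Add the class's median to a barrier at B3LYP/def2-SVP: in eight of ten or more of these steps the sum lay within 0.9 kcal/mol of the barrier at B3LYP-D3(BJ)/def2-SVP; on a next step of the class allow for as much. On this step itself 31.5 kcal/mol with the median added gives 32.4 kcal/mol, 1.5 kcal/mol from the 33.9 kcal/mol at B3LYP-D3(BJ)/def2-SVP: outside that allowance; taken as it is, the barrier at B3LYP/def2-SVP misses that at B3LYP-D3(BJ)/def2-SVP by 2.4 kcal/mol; this step is itself among the 59 steps counted.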